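`C[C:2]1=[C:6](c2ccco2)[N:7](C)[C:4](=[O:8])[C:10]1=[O:5]`

What does exchanging the 2-furyl group on C6 for a methoxy group do to the barrier for loss of carbon monoxide from this five-membered ring?

In `C[C:2]1=[C:6](c2ccco2)[N:7](C)[C:4](=[O:8])[C:10]1=[O:5]` the ring is made up of N7, C4, C10, C2 and C6. C4 bears O8, C10 bears O5, and C2 and N7 each bear a methyl group. C6 bears the 2-furyl group, and in `CO[C:6]1=[C:2](C)[C:10](=[O:5])[C:4](=[O:8])[N:7]1C` the same position bears the methoxy group. C4 leaves with O8 as carbon monoxide: N7-C4 and C4-C10 break. N7-C6 and C10-C2 rise to double bonds, C4-O8 rises to a triple bond, and C2-C6 drops to a single bond. The varied group stands on C6, a reacting atom one bond away from N7, the atom that parts from C4.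

The forecaster reasoned that the methoxy group would donate through C2 into the C10 carbonyl in the reactant. The forecaster judged that this ground-state stabilisation would be largely lost along the path. The forecaster expected the 2-furyl group to act mainly as a conjugating group. It should conjugate with the double bond C2-C6 in the reactant, and it should conjugate about equally well with N7-C6 as that bond gains double-bond character. The forecaster concluded that the 2-furyl member would have the lower barrier, and it guessed a size for the gap.

The level is ωB97M-V/def2-TZVP//B3LYP-D3(BJ)/def2-SVP in the gas phase and the energies are given in electronic energy, unless something else is named; a barrier is counted from the reactant at its lowest located minimum. The blind forecast that the 2-furyl member would have the lower barrier does not hold: the barrier in electronic energy above the reactant at its lowest located minimum at ωB97M-V/def2-TZVP//B3LYP-D3(BJ)/def2-SVP in the gas phase for the methoxy member, 46.5 kcal/mol, is lower than that for the 2-furyl member, 48.6 kcal/mol. As for the size, the blind forecast of 3.0 kcal/mol for the gap by which the 2-furyl member would lie below the other, both barriers taken in electronic energy above the reactant at its lowest located minimum at ωB97M-V/def2-TZVP//B3LYP-D3(BJ)/def2-SVP in the gas phase, came out 5.1 kcal/mol too large. Read from the methoxy member to the 2-furyl member, the barrier in electronic energy above the reactant at its lowest located minimum at ωB97M-V/def2-TZVP//B3LYP-D3(BJ)/def2-SVP in the gas phase of the 2-furyl member lies 2.1 kcal/mol above that of the methoxy member.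

The next question concerns the two transition states. By bond order is meant the Wiberg bond order in the IAO basis, by charge the IAO charge, at B3LYP-D3(BJ)/def2-SVP. The bonds to ask about are the two that break, N7-C4 and C4-C10, with the charges on C4 and C10 beside them. The two members are about the same in the share of its change in bond order that N7-C4 has made, the share of its change in bond order that C4-C10 has made, the charge on C4 and the charge on C10, all at the transition state. As to position on the path, the transition state is late in both members.

The step ends in `C/N=C(/C(C)=C=O)c1ccco1` or `C/N=C(\OC)C(C)=C=O`, each beside carbon monoxide. The calculation gives a reaction energy for the 2-furyl member of 33.0 kcal/mol in electronic energy between the separate, relaxed molecules of the two sides at ωB97M-V/def2-TZVP//B3LYP-D3(BJ)/def2-SVP in the gas phase. Beside it stands a reaction energy for the methoxy member of 32.0 kcal/mol in electronic energy between the separate, relaxed molecules of the two sides at ωB97M-V/def2-TZVP//B3LYP-D3(BJ)/def2-SVP in the gas phase.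

That leaves N7, the ring atom bonded to C6. In the optimised structures, the charge on N7 at the transition state of the methoxy member, -0.30 e, is more negative than that at the transition state of the 2-furyl member, -0.24 e.

Does the barrier go along with the charge on N7 here?

In this pair the lower barrier in electronic energy above the reactant at its lowest located minimum at ωB97M-V/def2-TZVP//B3LYP-D3(BJ)/def2-SVP in the gas phase goes with the more negative charge on N7 at the transition state.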